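Here is the step, `N#Cc1cccc([C@@H:7]2[CH:8]=[CH:3][CH2:5][O:1][S@@:6]2=O)c1>>N#Cc1cccc(/[CH:7]=[CH:8]/[CH:3]=[CH2:5])c1.O=[S:6]=[O:1]`: how far along its path does its saddle point lie, and does that go with its class?

Good question, and we can begin with what sits on and next to the reacting atoms, read straight from the drawing of the reactant, `N#Cc1cccc([C@@H:7]2[CH:8]=[CH:3][CH2:5][O:1][S@@:6]2=O)c1`. C7 carries one hydrogen and a benzene ring, and that benzene ring bears a cyano group at the position meta to C7. C7 is also bonded to the sulfur atom S6 and to C8. C8 and C3 each carry one hydrogen and are joined by a carbon-carbon double bond, and C8 stands right next to C7. C5 is a methylene carbon with two hydrogens, bonded to C3 on one side and to O1 on the other. O1 links C5 to S6. S6 carries a further oxygen, doubly bonded and outside the ring, which has no label in the drawing. Going round the reactant, you count a ring of six atoms: C7, C8, C3, C5, O1 and S6. Both C7 and S6 are drawn as stereocentres.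

As drawn, from left to right, this step is a retro-hetero-Diels-Alder loss of sulfur dioxide from a sultine to a diene.

Now the bonds. Two bonds break: C7-S6 breaks, and C5-O1 breaks. These are the two links between the carbon part of the ring and its sulfur-oxygen part, and with both gone the one molecule has become two. The four carbons C7, C8, C3 and C5 leave as the chain of the diene, `C=C/C=C/c1cccc(C#N)c1`. S6 leaves with O1 and its other oxygen as sulfur dioxide, `O=S=O`.

Inside the chain the drawn bonds change places: C7-C8 rises to a double bond, C3-C5 rises to a double bond, and C8-C3 drops to a single bond. On the sulfur side, O1-S6 rises to a double bond. The benzene ring and its cyano group are drawn alike on both sides, and the ring still stands on C7, now the diene carbon at one end of the chain. C5 is the methylene at the other end. The C7-C8 double bond is drawn trans.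

The transition state is endo, and at the saddle point the reacting atoms form a ring of six atoms. The question for the path is how far C7-S6 and C5-O1 have come at that point.

How far a bond has come means the share that it has made of its change in Wiberg bond order between the path's two ends; energies are electronic, at B3LYP-D3(BJ)/def2-SVP, in the gas phase, counted from the minimum at the reactant end of the path. The barrier comes to 18.5 kcal/mol, the reaction energy to +6.4 kcal/mol. The saddle point in numbers: C7-S6 2.37 Å (bond order 0.34) and C5-O1 1.89 Å (bond order 0.46). 56%: so far, on the mean, the two breaking bonds have come at the saddle point; over 276 steps of the class, computed alike, the median is 55%, and the middle eight tenths run from 53% to 57%: this step lies at the upper edge of that span, within a point of its end. Halved at the median of their reaction energies, +7.3 kcal/mol, these steps show a median of 54% at the saddle points of the less uphill half and of 56% in the other half: in this class the bonds have come less far at the saddle points of the less uphill steps; this step is of the less uphill half. Its class beside two others computed alike, in the order of their median reaction energies; each gives that median and the median of how far the bonds have come at the saddle points: 58 steps of the kind a 1,3-dipolar cycloaddition of an azomethine imine to an alkyne: -58.4 kcal/mol, 24%; 168 steps of the kind a [3,3]-sigmatropic rearrangement of an allylic cyanate or thiocyanate to an isocyanate or isothiocyanate: -29.7 kcal/mol, 38%; this step's own class, 276 steps: +7.3 kcal/mol, 55%. Within 2 points of the median of this step's class: there lie eight of ten or more of its steps, and so much a next step of the class has to allow for; less far the less uphill that next step is.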